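`O[CH:3]([OH:9])[CH2:6]C[CH:5]=[O:8]`

Begin with the ring of six reacting atoms at the saddle point, C3, O9, H9, O8, C5 and C6, and with the step that passes through it: `O[CH:3]([OH:9])[CH2:6]C[CH:5]=[O:8]>>O[CH:3]=[O:9].C1[CH:5]([OH:8])[CH2:6]1`. The steps classed with this one are steps that start from one molecule, taken from two public data sets and computed anew; they share one pattern of bonds with it: a carbon-carbon bond forms, a hydrogen-oxygen bond forms, a carbon-carbon bond breaks, a hydrogen-oxygen bond breaks, a carbon-oxygen single bond becomes a double bond and a carbon-oxygen double bond becomes a single bond. In the steps of one class the same bonds change and the same ones share an atom; the members have at most 10 non-hydrogen atoms.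

What do you have on the left of the arrow? One molecule, a chain of four carbons with oxygen at each end. C5 is an aldehyde carbon: it bears one hydrogen and O8 through a double bond. C3 bears one hydrogen and two hydroxyl groups, and O9 with its H9 belongs to one of them. Two methylene groups stand between C3 and C5, and C6 is the one bonded to C3. Which bonds change? C3-C6 breaks, and O9-H9 breaks. C6-C5 forms, and O8-H9 forms. C3-O9 rises to a double bond, and C5-O8 drops to a single bond. And what do you have on the right? Two molecules. One is formic acid, in which C3 bears O9 as its carbonyl oxygen. The other is cyclopropanol, with a ring of three carbons. In it C5 bears one hydrogen and a hydroxyl group made up of O8 and the former H9.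

The two barriers are taken from the minimum at the reactant end of the path; one level serves throughout, B3LYP-D3(BJ)/def2-SVP in the gas phase, for geometries and harmonic frequencies too; in this class one molecule passes through the saddle point. At absolute zero the vibrations still hold energy, the zero-point energy; its change up to the saddle point corrects the electronic barrier. This step's barrier is 62.7 kcal/mol in electronic energy and 60.2 kcal/mol with zero-point energy: a correction of -2.5 kcal/mol. Among 162 steps of this class the correction runs from -4.6 kcal/mol to -2.2 kcal/mol in four cases of five, with -3.3 kcal/mol as its median; the step told here lies inside that range. A margin of 1.3 kcal/mol around the electronic barrier less 3.3 kcal/mol took in at least four in five of these steps: keep it for a further step. For this step the median correction gives 59.4 kcal/mol, the computed barrier 60.2 kcal/mol: a gap of 0.8 kcal/mol, inside the margin.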